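`CC[C:4](CC)=[C:3]=O.CO[C:1]#[CH:9]>>CC[C:4]1(CC)[C:3](=O)[CH:9]=[C:1]1OC`

`O=[C:3]=[C:4](F)F.CO[C:1]#[CH:9]>>CO[C:1]1=[CH:9][C:3](=O)[C:4]1(F)F`

Each of the two reactions drawn here, read from left to right, is a [2+2] cycloaddition of a ketene with an alkyne to a cyclobutenone.

The two structures differ in one place: C4 of the ketene carries two ethyl groups in the ethyl member and two fluorine atoms in the fluoro member. The rest of the drawing is common to both. In each ketene, C3 is the central carbon, double-bonded to oxygen on one side and to C4 on the other. The partner in both reactions is methoxyacetylene, whose triple bond joins C1, which bears the methoxy group, to C9, which bears a hydrogen. Two bonds form: C4-C1 and C3-C9. No bond breaks as drawn. C4-C3 drops to a single bond, and C9-C1, a triple bond in the alkyne, is drawn as a double bond in the product. The varied substituents sit directly on a reacting atom: C4 is one end of the new bond C4-C1. Each product holds a four-membered ring. The ring runs C4, C3, C9, C1: C3 is the carbonyl carbon, C1 bears the methoxy group, and C4 is a saturated ring carbon with its two ethyl groups in the ethyl member and its two fluorine atoms in the fluoro member.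

The numbers compared are electronic energies in the gas phase; a barrier means, for both members, the height above the separated molecules; both levels use one set of geometries, optimised at B3LYP-D3(BJ)/def2-SVP; two barriers that lie 1.0 kcal/mol or less apart count as too close to call. At M06-2X/def2-TZVP the calculation gives 23.5 kcal/mol for the ethyl member and 2.8 kcal/mol for the fluoro member; between the two lies a gap of 20.7 kcal/mol, the fluoro member being the lower. The ethyl member's barrier stands at 21.9 kcal/mol and the fluoro member's at 2.9 kcal/mol at ωB97M-V/def2-TZVP; between the two lies a gap of 19.0 kcal/mol, the fluoro member being the lower. The barriers move by -1.6 kcal/mol for the ethyl member and by +0.1 kcal/mol for the fluoro member between M06-2X/def2-TZVP and ωB97M-V/def2-TZVP: the gap (the fluoro member's barrier less the ethyl member's) goes from -20.7 kcal/mol to -19.0 kcal/mol and so moves by 1.7 kcal/mol. Over 76 counted pairs, made of 65 reactions of this class, a single barrier moves by a median of 0.6 kcal/mol, the gap of a pair by a median of 0.6 kcal/mol, signs left aside; eight of ten gaps stay within 1.2 kcal/mol; among the 64 pairs with a called gap at M06-2X/def2-TZVP the order is the same at ωB97M-V/def2-TZVP for 64, the other way round for none and too close to call for none; this pair is one of those counted. Where a further pair of the class comes in, the gap at ωB97M-V/def2-TZVP is estimated as the gap at M06-2X/def2-TZVP, plus or minus 1.2 kcal/mol in eight cases of ten; the barriers themselves move no further in this class: 0.6 kcal/mol in the median against 0.6 kcal/mol; how true either level is lies outside these numbers. For this pair the gap's move is 1.7 kcal/mol: beyond the 1.2 kcal/mol that covers eight cases of ten; and the order stands: the lower barrier is the fluoro member's at M06-2X/def2-TZVP and at ωB97M-V/def2-TZVP.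

How often such an estimate holds was counted on some computed cases of the class; for further cases it may hold less often.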